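`COC(OC)[C@H:5]([CH:8]=[CH2:3])[N+:6](C)(C)[O-:4]>>COC(OC)/[CH:5]=[CH:8]/[CH2:3][O:4][N:6](C)C`

`CC(C)(C)[C@H:5]([CH:8]=[CH2:3])[N+:6](C)(C)[O-:4]>>CC(C)(C)/[CH:5]=[CH:8]/[CH2:3][O:4][N:6](C)C`

The two reactions drawn here belong to one class: read from left to right, each is a [2,3]-Meisenheimer rearrangement of an allylic amine oxide.

One group separates the two structures: the dimethoxymethyl member has, on C5, a carbon bearing two methoxy groups and one hydrogen, and the tert-butyl member has, at that same place, a carbon bearing three methyl groups. The rest of the drawing is shared. Each starting molecule is an amine oxide. N6 carries a positive formal charge, two methyl groups, C5 and O4, and O4 carries a negative formal charge. C5 is a stereocentre that also bears a hydrogen and a vinyl unit, with C8 attached to C5 and C3 as the terminal methylene.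

In both reactions, C3-O4 forms and C5-N6 breaks. C3-C8 drops to a single bond, and C8-C5 rises to a double bond. The changed group sits directly on C5, the carbon whose bond to N6 breaks, and it stays on that carbon in the product. Each product is an open-chain hydroxylamine ether with no formal charges: N6 keeps its two methyl groups and is joined through O4 to C3. C3 is attached to C8, and the double bond between C8 and C5 is drawn trans.

The geometries come from B3LYP-D3(BJ)/def2-SVP for both levels; the barriers are given in electronic energy, in the gas phase; which barrier is the lower is said only for gaps over 1.0 kcal/mol; either member's barrier starts from the reactant at its lowest located minimum.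

The dimethoxymethyl member's barrier stands at 8.9 kcal/mol and the tert-butyl member's at 9.6 kcal/mol at B3LYP-D3(BJ)/def2-SVP, a gap of 0.7 kcal/mol: too close to call.

At B3LYP-D3(BJ)/def2-TZVP one finds a barrier of 11.3 kcal/mol for the dimethoxymethyl member and of 9.7 kcal/mol for the tert-butyl member; the tert-butyl member's is the lower by 1.6 kcal/mol.

From B3LYP-D3(BJ)/def2-SVP to B3LYP-D3(BJ)/def2-TZVP the dimethoxymethyl member's barrier moves by +2.4 kcal/mol and the tert-butyl member's by +0.1 kcal/mol; the gap, the tert-butyl member's barrier less the dimethoxymethyl member's, goes from +0.7 kcal/mol to -1.6 kcal/mol: a move of 2.3 kcal/mol.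

Over 68 counted pairs, made of 48 reactions of this class, 2.4 kcal/mol is the median size of a barrier's move and 0.5 kcal/mol that of a gap's; eight of ten gaps move by 1.2 kcal/mol or less; 37 of the pairs have a gap that is called at B3LYP-D3(BJ)/def2-SVP: at B3LYP-D3(BJ)/def2-TZVP the order is kept in 32 of these, turned round in none and too close to call in 5; this pair is among those counted.

If a further pair of this class is in question, take the gap at B3LYP-D3(BJ)/def2-SVP as the estimate of the gap at B3LYP-D3(BJ)/def2-TZVP, usually to within 1.2 kcal/mol; the barriers themselves move at least twice as far: 2.4 kcal/mol in the median against 0.5 kcal/mol; how true either level is lies outside these numbers.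

This pair's gap moves by 2.3 kcal/mol, beyond the allowance of 1.2 kcal/mol; the order of the two is too close to call at B3LYP-D3(BJ)/def2-SVP and called at B3LYP-D3(BJ)/def2-TZVP, with the tert-butyl member the lower.

How often such an estimate holds was counted on some computed cases of the class; for further cases it may hold less often.

On the same geometries the more reliable ωB97M-V/def2-TZVP gives barriers of 19.9 kcal/mol for the dimethoxymethyl member and 16.0 kcal/mol for the tert-butyl member.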